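What does it take to join the two ends of this chain? I start from the drawing: `O=[C:3]=[CH:7]/[CH:5]=[CH:4]\[CH:2]=[CH:8]\C1CCC1>>O=[C:3]1[CH:7]=[CH:5][CH:4]=[CH:2][C@H:8]1C1CCC1`. As drawn, from left to right, this step is a six-electron ring closure of a dienylketene to a cyclohexa-2,4-dienone. Now I read the labels. C3 is the ketene carbon and carries the oxygen. C8 stands at the other end of the chain and bears the cyclobutane ring. One bond forms: C3-C8. No bond breaks in the drawing. The product has a six-membered ring. The double bonds must shift as well. C3-C7 drops to a single bond. C5-C4 drops to a single bond. C2-C8 drops to a single bond. C7-C5 rises to a double bond. C4-C2 rises to a double bond.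

I go to the saddle point. How far apart are the two ends there? The optimised structure has a C3-C8 distance of 2.20 Å at the transition state, beside a C3-C8 distance of 1.54 Å at the product end of the path. How much of a bond is that? The bond orders are of Wiberg's kind, in the IAO basis and the charges are IAO charges, at B3LYP-D3(BJ)/def2-SVP. I note a bond order of 0.28 for C3-C8 at the transition state. C3-C8 stands at 28% of its change in bond order. And the chain between the two ends? Along it I read a bond order of 1.45 for C3-C7, a bond order of 1.29 for C7-C5 and a bond order of 1.55 for C5-C4. The saddle point is early. The path has a single stage.

What happens to the charge at the two ends? The ketene carbon carries a charge of 0.44 e on C3 at the reactant end of the path and then a charge of 0.38 e on C3 at the transition state. The other end carries a charge of -0.13 e on C8 at the reactant end of the path and then a charge of -0.17 e on C8 at the transition state.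

Now the height. The setting, unless another is named: electronic energy, ωB97M-V/def2-TZVP//B3LYP-D3(BJ)/def2-SVP, the gas phase, with a barrier measured from the minimum at the reactant end of the path. Closing the ring takes a barrier that comes to 9.9 kcal/mol above the minimum at the reactant end of the path, in electronic energy at ωB97M-V/def2-TZVP//B3LYP-D3(BJ)/def2-SVP in the gas phase. Where does the step end? The ring comes out with a reaction energy of -27.6 kcal/mol between the minima at the two ends of the path, in electronic energy at ωB97M-V/def2-TZVP//B3LYP-D3(BJ)/def2-SVP in the gas phase.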